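`C[C:6](C)=[N+:4](C1CCCC1)[BH3-:7]`

Two methyl groups sit on C6 and a cyclopentyl ring sits on N4 in the step drawn as `C[C:6](C)=[N+:4](C1CCCC1)[BH3-:7]>>C[CH:6](C)[N:4](C1CCCC1)[BH2:7]`. As drawn, from left to right, this step is a hydride shift from boron to carbon in the Lewis adduct of a borane and an imine. The step starts from the Lewis adduct of the borane and the imine, and the B-N bond stays; the saddle point and the path are computed here for that adduct alone, in the gas phase.

The reactant `[BH3-:7][N+:4](=[C:6](C)C)C1CCCC1` carries a formal positive charge on N4 and a formal negative charge on B7, and the molecule as a whole is neutral. B7 bears three hydrogens, H7 among them, and its fourth bond goes to N4. N4 has three neighbours: B7, C6 and a carbon of the five-membered ring. Its link to C6 is drawn as a double bond. C6 bears no hydrogen in the reactant. In the product `[BH2:7][N:4]([CH:6](C)C)C1CCCC1`, H7 has passed from B7 to C6: the B7-H7 bond breaks and the H7-C6 bond forms. C6-N4 drops to a single bond. The formal charges of the reactant are absent from the product as drawn, where B7 has two hydrogens and N4 as its neighbours. The group that C6 anchors on N4 is an isopropyl group in the product.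

The level is B3LYP-D3(BJ)/def2-SVP throughout, and the kind of energy is electronic; no structure was relaxed in a solvent model: each such model acts on the gas-phase geometries as they are; barriers are heights above the reactant at its lowest located minimum. This step's barrier stands at 26.9 kcal/mol in the gas phase and at 28.2 kcal/mol in a conductor-like polarizable continuum model of toluene; that makes a shift of +1.3 kcal/mol. Across the 108 steps counted in this class, the median of the shifts is +1.4 kcal/mol, and +1.0 kcal/mol to +1.8 kcal/mol is the span of eight in ten; this step, itself counted, lies within that span. Should a further step of the class come up, the class's rule gives that step's barrier in the conductor-like model of toluene as the one in the gas phase plus 1.4 kcal/mol; the margin that goes with the estimate is 0.4 kcal/mol, the span's greatest distance from the median; the margin is as wide as the shift scatters in the class and says nothing of a model's accuracy. For the step at hand, 26.9 kcal/mol plus 1.4 kcal/mol gives 28.3 kcal/mol, and the calculation in the conductor-like model of toluene has 28.2 kcal/mol; the gap, 0.1 kcal/mol, lies inside the margin; with nothing added the gap would be 1.3 kcal/mol.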